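`C/[C:7](N)=[C:2](/O)[C:3](O)=[O:9]`

Start with what sits on the reacting atoms in the drawing: C7 carries a methyl group and an amino group, C2 carries a hydroxyl group, C3 carries a hydroxyl group, and O9 is the carbonyl oxygen on C3. The whole step, for my own reference: `C/[C:7](N)=[C:2](/O)[C:3](O)=[O:9]>>C[C:7]1(N)[O:9][C:3](O)=[C:2]1O`. This step is classed by the bonds that change in it: a carbon-oxygen bond forms, a carbon-carbon single bond becomes a double bond, a carbon-carbon double bond becomes a single bond and a carbon-oxygen double bond becomes a single bond; the other members are steps that start from one molecule, taken from a public data set and computed anew, that share this pattern. Membership goes by the changing bonds and by which of them share an atom, not by what else the molecule bears; the largest member has 8 non-hydrogen atoms.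

The reactant is one open-chain molecule, a carboxylic acid with C3 as its acid carbon. Its carbon-carbon double bond lies between C2 and C7, directly beside that acid carbon, and both ends of the double bond bear a heteroatom. Four bonds are involved. C7-O9 forms, joining the carbonyl oxygen to the carbon with the amino group. C2-C7 drops to a single bond. C3-O9 drops to a single bond. C3-C2 rises to a double bond. At the saddle point the reacting atoms C7, C2, C3 and O9 form a ring of four atoms. What is new in the product is a closed ring containing O9, with a carbon-carbon double bond between C2 and C3 inside it. C7 now bears four single bonds: to its methyl group, its amino group, C2 and the ring oxygen. C3 now bears its hydroxyl group and the ring oxygen beside that double bond.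

In this class one molecule passes through the saddle point; level, geometries and harmonic frequencies: B3LYP-D3(BJ)/def2-SVP, gas phase; both barriers count from the minimum at the reactant end of the path. To the electronic barrier is added the change in zero-point energy, the energy that a molecule's vibrations keep even at absolute zero. For this step the calculation gives 54.3 kcal/mol in electronic energy and 53.4 kcal/mol with zero-point energy: its correction is -0.9 kcal/mol. Among 108 steps of this class the correction runs from -1.6 kcal/mol to -0.3 kcal/mol in four cases of five, with -0.9 kcal/mol as its median; the step told here lies inside that range. The rule to carry over: electronic barrier less 0.9 kcal/mol gives the barrier with zero-point energy, within 0.7 kcal/mol for at least four in five counted steps. Here: 53.4 kcal/mol with the median correction, 53.4 kcal/mol by the calculation: 0.0 kcal/mol apart, inside the margin.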